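All that a forecaster could see here was the drawn structures and the bonds that change; no energy or length of the calculation could be seen. The step as drawn is `O=c1o[cH:7][cH:1][cH:2][cH:8]1.CO[CH:4]=[CH2:6]>>CO[C@H:4]1[C@@H:8]2C(=O)O[C@@H:7]([CH:1]=[CH:2]2)[CH2:6]1`. As drawn, from left to right, this step is a Diels-Alder reaction of a 2-pyrone with an alkene. Partner A is `O=c1[cH:8][cH:2][cH:1][cH:7]o1`, which bears C1, C2, C7 and C8, and partner B is `[CH2:6]=[CH:4]OC`, which bears C4 and C6.

What can be read off the drawing? Partner A is a ring of six atoms that holds a ring oxygen and a carbonyl group. C7 stands next to the ring oxygen, and C8 stands next to the carbonyl carbon. In partner B, C4 bears the methoxy group and C6 is the methylene end. Two bonds form, C8-C4 and C7-C6, and C2-C1 rises to a double bond in the product, while C4-C6, C1-C7 and C8-C2 drop to single bonds. The drawing leaves three things open: how high the climb is, how long the new bonds are at the saddle point, and where that saddle point lies on the path.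

The forecaster reasoned that the methoxy group would push electron density onto C6. It reasoned that C7 would accept electron density most readily, at the far end of the conjugated path from the carbonyl group. The forecaster judged that C8 would be the less electrophilic end of the ring. It expected the two bonds to form very unevenly, with C7-C6 well ahead. It expected C8-C4 to stay long, since C4 would be stabilised by the methoxy group and lag behind. For the climb, the forecaster reasoned that the ring would have some stabilisation to give up. It thought the methoxy group would be a good donor but not an exceptional one. It argued that joining two molecules would add considerably to a free energy barrier. With one bond fairly well formed and the other hardly begun, the forecaster concluded that the transition state should be central.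

Each of these claims needs a number, and any height needs its terms fixed: energies are given in free energy (harmonic, 1 atm) at ωB97M-V/def2-TZVP//B3LYP-D3(BJ)/def2-SVP in the gas phase and a barrier is counted from the separated molecules, unless something else is named. What does reshaping the partners cost? The electronic distortion energy of partner B at B3LYP-D3(BJ)/def2-SVP in the gas phase, 12.6 kcal/mol, is smaller than that of partner A, 22.2 kcal/mol. Set against the attraction between them, the 22.2 kcal/mol of electronic energy to distort partner A, the 12.6 kcal/mol of electronic energy to distort partner B and the electronic interaction energy of -19.2 kcal/mol between them add up to the barrier of 15.6 kcal/mol in electronic energy above the separated molecules at B3LYP-D3(BJ)/def2-SVP in the gas phase. How high is the climb in free energy? The calculation gives a barrier of 34.0 kcal/mol in free energy (harmonic, 1 atm) above the separated molecules at ωB97M-V/def2-TZVP//B3LYP-D3(BJ)/def2-SVP in the gas phase. The blind forecast of 29.0 kcal/mol for the barrier in free energy (harmonic, 1 atm) above the separated molecules at ωB97M-V/def2-TZVP//B3LYP-D3(BJ)/def2-SVP in the gas phase was 5.0 kcal/mol too low. The step as a whole carries a -9.6 kcal/mol reaction energy in free energy (harmonic, 1 atm) between the separate, relaxed molecules of the two sides at ωB97M-V/def2-TZVP//B3LYP-D3(BJ)/def2-SVP in the gas phase.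

Now the geometry, one bond at a time. The optimised saddle point has a C7-C6 distance of 1.93 Å at the transition state. The forecast of 2.05 Å for C7-C6 was 0.12 Å too long, which counts as a hit. What is the yardstick for that bond? The path closes with a C7-C6 distance of 1.54 Å at the product end of the path. And the other new bond? The transition state has a C8-C4 distance of 2.66 Å at the transition state. The forecast of 2.65 Å for C8-C4 was 0.01 Å too short, which counts as a hit. Its yardstick is a C8-C4 distance of 1.57 Å at the product end of the path.

Distances alone leave open how far each bond has changed, and answering that takes a definition: the charges are IAO charges and the bond orders are of Wiberg's kind, in the IAO basis, at B3LYP-D3(BJ)/def2-SVP. The saddle point has C7-C6 with a bond order of 0.53 at the transition state and C8-C4 with a bond order of 0.21. The ring of partner A carries C2-C1 with a bond order of 1.49, C8-C2 with a bond order of 1.40 and C1-C7 with a bond order of 1.26, and partner B carries C4-C6 with a bond order of 1.38.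

Has charge moved between the partners? Partner B has given up 0.21 e of charge at the transition state, and partner A has taken up 0.21 e of charge at the transition state. At the atoms, the calculation has -0.36 e on C6 at the reactant end of the path and -0.32 e on C6 at the transition state. The atom across the ring system carries -0.23 e on C8 at the reactant end of the path and -0.27 e on C8 at the transition state.

What does the motion across the top look like? The saddle point has a single imaginary frequency of 510i cm-1. C7-C6 makes up 85% of the stretching of the two forming bonds in the imaginary mode, and C8-C4 makes up 15% of the stretching of the two forming bonds in the imaginary mode. The path has a single stage, and along the path C7-C6 changes before C8-C4.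

How far along has the structure come? C7-C6 has made 54% of its change in bond order at the transition state, and C8-C4 has made 23% of its change in bond order. On average the two forming bonds stand at 38% of their change in bond order. The structure has a synchronicity of 0.59 at the transition state. The blind forecast that the transition state would be central does not hold: the transition state is early.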